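`CS(=O)(=O)[C:8]([CH:2]=[CH2:7])=[CH2:3].N#C[C:6]#[C:4]C#N`

Groups first, straight off the drawing: a methylsulfonyl group on C8 of the diene, one cyano group on each of C4 and C6 of the alkyne, and only hydrogens on C3, C2 and C7. The whole step, labelled: `CS(=O)(=O)[C:8]([CH:2]=[CH2:7])=[CH2:3].N#C[C:6]#[C:4]C#N>>CS(=O)(=O)[C:8]1=[CH:2][CH2:7][C:6](C#N)=[C:4](C#N)[CH2:3]1`. The step drawn here, read from left to right, is a Diels-Alder reaction with an alkyne as the dienophile.

Now the partners, one at a time. The diene is `[CH2:7]=[CH:2][C:8](=[CH2:3])S(C)(=O)=O`, a chain of four carbons running C3, C8, C2, C7. C8-C3 and C7-C2 are its double bonds, and C2-C8 is the single bond joining them. C3 and C7 are the methylene ends, with two hydrogens each. C2 has one hydrogen and C8 has none, its substituent being the sulfur of the methylsulfonyl group. So that group sits on an inner carbon, directly next to the end C3 and two bonds away from the end C7. The two ends of the diene differ.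

The alkyne is `N#C[C:6]#[C:4]C#N`, with C6-C4 as its triple bond and a cyano group on each of those carbons. Both ends carry the same group, so C4 and C6 are interchangeable as drawn. Note for later: the drawing pairs C7 with C6 and C3 with C4.

Two bonds form: C7-C6 and C3-C4. Each joins a methylene end of the diene to a cyano-bearing carbon of the alkyne. Within the diene, C7-C2 drops to a single bond, C8-C3 drops to a single bond, and C2-C8 rises to a double bond. In the alkyne part, C6-C4 goes from a triple bond to a double bond. At the saddle point, the reacting atoms C3, C8, C2, C7, C6 and C4 form a ring of six atoms.

The product, `CS(=O)(=O)[C:8]1=[CH:2][CH2:7][C:6](C#N)=[C:4](C#N)[CH2:3]1`, has a new six-membered carbon ring. C3 and C7 are now its two methylene carbons, C8 and C2 hold one ring double bond with the methylsulfonyl group and a hydrogen, and C4 and C6 hold the other with a cyano group each.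

Both barriers count from the separated molecules, at B3LYP-D3(BJ)/def2-SVP, with geometries and harmonic frequencies of that level, as ideal gases at 298.15 K and 1 atm each; in this class two molecules meet at the saddle point. A Gibbs free energy of activation adds to the electronic barrier the changes in zero-point energy, thermal enthalpy and, times minus the temperature, entropy. 11.7 kcal/mol in electronic energy, 23.0 kcal/mol in free energy: a correction of +11.3 kcal/mol. By itself the entropy term is +11.2 kcal/mol: two molecules that moved freely are one unit at the saddle point, and that motion is now vibration. 78 reactions of the class are counted: their median correction is +12.2 kcal/mol, and four of five run from +11.3 kcal/mol to +12.6 kcal/mol; here it lies at the lower end of that range. Adding 12.2 kcal/mol to the electronic barrier of each of these reactions gave the one in free energy to within 0.9 kcal/mol in at least four cases in five: the margin to keep. This reaction's own sum, 23.9 kcal/mol, misses the computed 23.0 kcal/mol by 0.9 kcal/mol: inside the margin.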